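`C1CC([C:6]2=[CH:9][C:10](=[O:7])[C:1](=[O:5])[O:8]2)C1>>C1CC([C:6]([CH:9]=[C:10]=[O:7])=[O:8])C1.[C-:1]#[O+:5]`

`FC(F)[C:6]1=[CH:9][C:10](=[O:7])[C:1](=[O:5])[O:8]1>>FC(F)[C:6]([CH:9]=[C:10]=[O:7])=[O:8].[C-:1]#[O+:5]`

The pair shown is made of two reactions of a single class: from left to right as drawn, a loss of carbon monoxide from a furan-2,3-dione to an alpha-oxoketene each time.

Common to the cyclobutyl member and the difluoromethyl member: the reacting core, a five-membered ring of C6, C9, C10, C1 and O8. It has a double bond between C6 and C9, a carbonyl oxygen O7 on C10 and a carbonyl oxygen O5 on C1. That ring molecule is the whole left-hand side in each case. The right-hand side is two molecules: carbon monoxide, made of C1 and O5, and an open chain with O8 as a carbonyl oxygen on C6, then C9, then C10 and O7 as the ketene end. For both members, O8-C1 and C1-C10 break, which opens the ring and takes C1 and O5 out of it. Note for later: no new link appears between atoms that were unbonded on the left. The new bonds are multiple ones: O8-C6 rises to a double bond, C10-C9 rises to a double bond, and C1-O5 is a triple bond in carbon monoxide. C9-C6 drops to a single bond. The one changed group is the substituent on C6: cyclobutyl in one member, difluoromethyl in the other. On each side it sits directly on C6, an atom whose bonds change: on the ring at the left, on the carbonyl carbon of the chain at the right.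

The structures of reactants and products were optimised once, at B3LYP-D3(BJ)/def2-SVP, and both levels use them; the reaction energies compared are electronic ones, for the gas phase; for both members the reaction energy is taken between the separate, relaxed molecules of the two sides, right-hand side less left-hand side; two reaction energies within 1.0 kcal/mol of each other are too close to call; otherwise the more negative one is named as the lower.

For the reaction energy at M06-2X/def2-TZVP the calculation returns 14.7 kcal/mol for the cyclobutyl member and 10.0 kcal/mol for the difluoromethyl member: a difference of 4.7 kcal/mol, and the difluoromethyl member lies lower.

The reaction energies at ωB97M-V/def2-TZVP are 14.7 kcal/mol (the cyclobutyl member) and 9.9 kcal/mol (the difluoromethyl member), so that the difluoromethyl member lies 4.8 kcal/mol lower.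

The difluoromethyl member's reaction energy less the cyclobutyl member's equals the energy of an exchange on paper, in which the difluoromethyl member's reaction runs forwards and the cyclobutyl member's backwards.

From M06-2X/def2-TZVP to ωB97M-V/def2-TZVP, 0.0 kcal/mol is the shift of the cyclobutyl member's reaction energy and -0.1 kcal/mol that of the difluoromethyl member's; the difference reads -4.7 kcal/mol at M06-2X/def2-TZVP and -4.8 kcal/mol at ωB97M-V/def2-TZVP and so changes by 0.1 kcal/mol.

For 345 pairs from 238 reactions of the class, the median shift of a reaction energy is 0.6 kcal/mol in size, the median change of a difference 0.2 kcal/mol; eight in ten differences change by 0.7 kcal/mol or less; 197 pairs can be ranked at M06-2X/def2-TZVP, and at ωB97M-V/def2-TZVP the ranking is unchanged in 184, reversed in none and lost, as too close, in 13; this pair was itself counted.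

For a pair of the class that was not counted, carry the difference at M06-2X/def2-TZVP over unchanged; eight times out of ten the difference at ωB97M-V/def2-TZVP lies within 0.7 kcal/mol of that; the ranking is kept in 184 of 197 ranked pairs; one reaction energy alone shifts by 0.6 kcal/mol in the median, at least double the 0.2 kcal/mol of a difference; what is measured is the change of level, not the error of either level.

This pair: a change of 0.1 kcal/mol in the difference, within the 0.7 kcal/mol that covers eight pairs in ten; the difluoromethyl member stays the lower member, at M06-2X/def2-TZVP and at ωB97M-V/def2-TZVP.

How often such an estimate holds was counted on some computed cases of the class; for further cases it may hold less often.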